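I begin at the reactant end of the path, where every bond stands as drawn. The step on the page is `C[Si:3]Cl.C[SiH:9](C)C1CCCC1>>C[Si@@H:3](Cl)[Si:9](C)(C)C1CCCC1`. The step drawn here, read from left to right, is an insertion of a silylene into the Si-H bond of a hydrosilane. The silylene in this step bears a chlorine atom on its silicon.

I read the left side. In `C[Si:3]Cl`, Si3 carries one methyl group and one chlorine atom. That makes two neighbours. In `C[SiH:9](C)C1CCCC1`, Si9 carries two methyl groups, a cyclopentyl ring and H9. That makes four neighbours. Si3 has no bond to Si9 here. H9 is bonded to Si9 alone.

Now the right side. In `C[Si@@H:3](Cl)[Si:9](C)(C)C1CCCC1`, Si3 carries its methyl group, its chlorine atom, the former H9 and Si9. Si9 keeps both methyl groups and the ring. The former H9 now stands on Si3.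

I write the list and commit to it. Si3-Si9 forms. Si3-H9 forms. Si9-H9 breaks. That makes two bonds that form and one that breaks. The chlorine atom and every carbon stay attached as drawn. The cyclopentyl ring stays a ring of five carbons.

So the atoms to watch are Si3, Si9 and H9. I want heights and distances for them, and those need conventions. One for energies: the setting, unless another is named: electronic energy, B3LYP-D3(BJ)/def2-SVP, the gas phase, with a barrier measured from the complex of the two partners. One for bonds: bond orders are Wiberg bond orders in the IAO basis.

I read Si3-Si9, Si3-H9 and Si9-H9 along the path now. 1% into the stretch of the path in which the bonds change, the electronic energy at B3LYP-D3(BJ)/def2-SVP in the gas phase stands at 4.7 kcal/mol above the complex of the two partners; Si3-Si9 is 2.88 Å long (bond order 0.18), Si3-H9 is 1.81 Å long (0.31), Si9-H9 is 1.53 Å long (0.63).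

The path runs in one stage. I need the saddle point next. Where does the transition state lie? The transition state comes at 55% of the stretch of the path in which the bonds change. Is that transition state early, central or late? Early or late is judged here by the bond orders: on average the three forming and breaking bonds have come 53% of their way at the transition state (early under 40%, late over 60%), which makes it central; the place on the way, in per cent of the stretch, is a second measure. How high does it stand? The calculation finds a 12.3 kcal/mol barrier at B3LYP-D3(BJ)/def2-SVP in the gas phase, in electronic energy, above the complex of the two partners. Beside it stands an 8.6 kcal/mol barrier at ωB97M-V/def2-TZVP//B3LYP-D3(BJ)/def2-SVP in the gas phase, in electronic energy, above the complex of the two partners.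

I return to Si9-H9, the bond that breaks, and to the two bonds that form at Si3. 97% into the stretch of the path in which the bonds change, the electronic energy at B3LYP-D3(BJ)/def2-SVP in the gas phase stands at 1.4 kcal/mol below the complex of the two partners; Si3-Si9 is 2.35 Å long (bond order 0.87), Si3-H9 is 1.54 Å long (0.88), Si9-H9 is 2.39 Å long (0.04).

At 97% of that stretch the path is not yet at its end: the energy there lies 32.9 kcal/mol above the minimum at the product end of the path. The calculation gives a -34.3 kcal/mol reaction energy at B3LYP-D3(BJ)/def2-SVP in the gas phase, in electronic energy, between the minima at the two ends of the path.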